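In `C[N+:8](C)([C@@H:5](c1ccc(Br)cc1)[CH:3]=[CH2:1])[O-:7]>>C[N:8](C)[O:7][CH2:1]/[CH:3]=[CH:5]/c1ccc(Br)cc1`, the nitrogen N8 carries two methyl groups and the oxide oxygen O7, and it is bonded to C5. N8 bears a formal positive charge and O7 a formal negative one. C5 holds the para-bromophenyl ring and is joined to C3, the inner carbon of a vinyl group whose methylene end is C1.

What changes across the arrow? C1-O7 forms, C5-N8 breaks, C3-C5 rises to a double bond and C1-C3 drops to a single bond. The step drawn here, read from left to right, is a [2,3]-Meisenheimer rearrangement of an allylic amine oxide.

How hard should this be, judged from the structures alone? The forecaster reasoned that the charged oxygen should be a strong nucleophile and the charged nitrogen an excellent leaving group. It reasoned that the charge on nitrogen would weaken the bond to C5. It expected positive character developing at C5 to spread into the aryl ring. The forecaster thought the unsubstituted end C1 open to attack by O7. The forecaster concluded that the step should be easy.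

What should the step release? The forecaster argued that the separated charges would disappear in a neutral product. It reasoned that a carbon-oxygen bond would replace a weaker carbon-nitrogen bond. It expected the new double bond to be conjugated with the aryl ring. The forecaster concluded that the reaction energy should be strongly negative.

How high is the barrier in the calculation? Barriers are counted from the reactant at its lowest located minimum; unless something else is named they are given in electronic energy, in the gas phase, at ωB97M-V/def2-TZVP//B3LYP-D3(BJ)/def2-SVP. The calculation finds a barrier in electronic energy above the reactant at its lowest located minimum at ωB97M-V/def2-TZVP//B3LYP-D3(BJ)/def2-SVP in the gas phase that comes to 15.3 kcal/mol. The blind forecast of 18.0 kcal/mol for the barrier in electronic energy above the reactant at its lowest located minimum at ωB97M-V/def2-TZVP//B3LYP-D3(BJ)/def2-SVP in the gas phase came out 2.7 kcal/mol too high.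

What does the kind of energy do to that figure? Zero-point energy comes first, with a barrier in electronic energy with zero-point energy above the reactant at its lowest located minimum at ωB97M-V/def2-TZVP//B3LYP-D3(BJ)/def2-SVP in the gas phase that comes to 14.4 kcal/mol. Enthalpy brings a barrier in enthalpy above the reactant at its lowest located minimum at ωB97M-V/def2-TZVP//B3LYP-D3(BJ)/def2-SVP in the gas phase that comes to 14.2 kcal/mol.

The free energy of activation is the Gibbs energy of the saddle point minus that of the reactant, the quantity that fixes the rate of a step. The harmonic treatment gives a barrier in free energy (harmonic, 1 atm) above the reactant at its lowest located minimum at ωB97M-V/def2-TZVP//B3LYP-D3(BJ)/def2-SVP in the gas phase that comes to 14.8 kcal/mol. With the low modes after Grimme, the calculation has a barrier in free energy (low modes after Grimme, 1 atm) above the reactant at its lowest located minimum at ωB97M-V/def2-TZVP//B3LYP-D3(BJ)/def2-SVP in the gas phase that comes to 14.6 kcal/mol. The two figures for the other standard state are a barrier in free energy (harmonic, 1 M) above the reactant at its lowest located minimum at ωB97M-V/def2-TZVP//B3LYP-D3(BJ)/def2-SVP in the gas phase that comes to 14.8 kcal/mol and a barrier in free energy (low modes after Grimme, 1 M) above the reactant at its lowest located minimum at ωB97M-V/def2-TZVP//B3LYP-D3(BJ)/def2-SVP in the gas phase that comes to 14.6 kcal/mol.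

Where does the step lead? It closes with a reaction energy in electronic energy between the minima at the two ends of the path at ωB97M-V/def2-TZVP//B3LYP-D3(BJ)/def2-SVP in the gas phase that comes to -18.6 kcal/mol. A second figure is a reaction energy in electronic energy between the minima at the two ends of the path at B3LYP-D3(BJ)/def2-SVP in the gas phase that comes to -22.5 kcal/mol. A third is a reaction energy in electronic energy between the separate, relaxed molecules of the two sides at ωB97M-V/def2-TZVP//B3LYP-D3(BJ)/def2-SVP in the gas phase that comes to -14.3 kcal/mol. The blind forecast of -30.0 kcal/mol for the reaction energy in electronic energy between the separate, relaxed molecules of the two sides at ωB97M-V/def2-TZVP//B3LYP-D3(BJ)/def2-SVP in the gas phase came out 15.7 kcal/mol too low.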